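Two bonds have to be made in `N#CC[N:9]=[N+:8]=[N-:4].C[C:3]#[C:1]C1CCC1>>C[c:3]1[n:9](CC#N)[n:8][n:4][c:1]1C1CCC1`: N9-C3 and N4-C1. No bond is drawn as breaking. I read the left side atom by atom. The azide chain ends in N4, has N8 in the middle, and has N9 on the carbon side. N9 carries a methylene, and that methylene carries the cyano group. In the alkyne, C3 and C1 are joined by a triple bond. C3 bears a methyl group. C1 bears the cyclobutyl ring. So N9 bonds to the carbon with the methyl group, and N4 bonds to the carbon with the cyclobutyl ring. The cyano group stays as drawn, and so does the four-membered ring. On the right side, `Cc1c(C2CCC2)nnn1CC#N` holds a new five-membered ring of three nitrogens and two carbons. As drawn, from left to right, this step is a 1,3-dipolar cycloaddition of an azide to an alkyne.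

Now the energy. One saddle point lies between these two sides. Its geometry and those of the minima on both sides were optimised at B3LYP-D3(BJ)/def2-SVP. Every other level here is a single point on those geometries. I have three questions. How high is the barrier at the geometry's own level? What does a single point at another level do to that number? What is the reaction energy at each level? I commit to a fixed order: shifts, then barriers, then reaction energies. The setting, unless another is named: electronic energy, B3LYP-D3(BJ)/def2-SVP, the gas phase, with a barrier measured from the separated molecules.

Two other levels remain. I take the one whose name starts like that of the geometry's own level, then the other one. From B3LYP-D3(BJ)/def2-SVP to B3LYP/6-31G(d)//B3LYP-D3(BJ)/def2-SVP the barrier, counted from the separated molecules, rises by 5.4 kcal/mol; both barriers are in electronic energy in the gas phase. I move on to the second of the two. From B3LYP-D3(BJ)/def2-SVP to ωB97M-V/def2-TZVP//B3LYP-D3(BJ)/def2-SVP the barrier, counted from the separated molecules, rises by 5.8 kcal/mol; both barriers are in electronic energy in the gas phase.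

With the shifts written down, I turn to the barriers themselves, starting from the geometry's own level and keeping the same order. One set of structures, the saddle point and the minima on both sides as optimised at B3LYP-D3(BJ)/def2-SVP, gives a barrier in electronic energy above the separated molecules in the gas phase of 13.6 kcal/mol at B3LYP-D3(BJ)/def2-SVP, 19.0 kcal/mol at B3LYP/6-31G(d) and 19.4 kcal/mol at ωB97M-V/def2-TZVP.

Now the reaction energies, in the same order. I begin with the geometry's own level, where the calculation arrives at a reaction energy of -74.3 kcal/mol at B3LYP-D3(BJ)/def2-SVP in the gas phase, in electronic energy, between the separate, relaxed molecules of the two sides. Next comes a reaction energy of -67.6 kcal/mol at B3LYP/6-31G(d)//B3LYP-D3(BJ)/def2-SVP in the gas phase, in electronic energy, between the separate, relaxed molecules of the two sides. The third entry is a reaction energy of -74.1 kcal/mol at ωB97M-V/def2-TZVP//B3LYP-D3(BJ)/def2-SVP in the gas phase, in electronic energy, between the separate, relaxed molecules of the two sides.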